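`FC(F)(F)[C:3]1=[C:9](Oc2ccccc2)[C:7](=[O:10])[C:6](=[O:5])[O:1]1`

How does this five-membered ring give up carbon monoxide, and how high is the climb?

Two bonds have to break, O1-C6 and C6-C7, in the reaction as drawn: `FC(F)(F)[C:3]1=[C:9](Oc2ccccc2)[C:7](=[O:10])[C:6](=[O:5])[O:1]1>>[O+:5]#[C-:6].FC(F)(F)[C:3](=[O:1])[C:9](Oc1ccccc1)=[C:7]=[O:10]`. The step drawn here, read from left to right, is a loss of carbon monoxide from a furan-2,3-dione to an alpha-oxoketene.

Let us read the left side slowly. The ring holds O1, C3, C9, C7 and C6. C3 carries the trifluoromethyl group and C9 the phenoxy group, while C7 carries O10 and C6 carries O5, each by a double bond. C6 is tied to the ring by O1-C6 and C6-C7 alone, so once both are gone it leaves with O5 as carbon monoxide.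

Now read the right side the same way. The chain that stays runs from O1 through C3 and C9 to C7 and O10. O1-C3 rises to a double bond, C9-C3 drops to a single bond and C7-C9 rises to a double bond, which leaves a ketone at C3 and a ketene at C7, while O5-C6 rises to a triple bond in the carbon monoxide.

The drawing leaves three matters open: the height of the barrier, the place of the transition state, and the order in which the two bonds go.

Unless something else is named, an energy here is an electronic energy at B3LYP-D3(BJ)/def2-SVP in the gas phase, and a barrier is counted from the minimum at the reactant end of the path. The bond orders are of Wiberg's kind, in the IAO basis. The path runs in one stage.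

Keep your eye on O1-C6 and C6-C7 as we walk along the path. 2% into the stretch of the path in which the bonds change, the electronic energy at B3LYP-D3(BJ)/def2-SVP in the gas phase stands at 6.1 kcal/mol above the minimum at the reactant end of the path; O1-C6 is 1.48 Å long (bond order 0.87), C6-C7 is 1.59 Å long (0.85).

Where does the transition state lie? The transition state lies at 50% of the stretch of the path in which the bonds change. O1-C6 and C6-C7 are the bonds to read there: 50% into the stretch of the path in which the bonds change, the electronic energy at B3LYP-D3(BJ)/def2-SVP in the gas phase stands at 27.6 kcal/mol above the minimum at the reactant end of the path; O1-C6 is 2.17 Å long (bond order 0.19), C6-C7 is 2.05 Å long (0.38). The calculation gives a barrier of 27.6 kcal/mol in electronic energy above the minimum at the reactant end of the path at B3LYP-D3(BJ)/def2-SVP in the gas phase. Beside it stands a barrier of 27.7 kcal/mol in electronic energy above the minimum at the reactant end of the path at ωB97M-V/def2-TZVP//B3LYP-D3(BJ)/def2-SVP in the gas phase.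

Which of the two bonds has come further at that saddle point? O1-C6 is further along than C6-C7 at the transition state. Judged by how far the bond changes have come, the transition state is late.

Follow C6 onward, the atom that leaves with O5. 100% into the stretch of the path in which the bonds change, the electronic energy at B3LYP-D3(BJ)/def2-SVP in the gas phase stands at 24.1 kcal/mol above the minimum at the reactant end of the path; O1-C6 is 2.56 Å long (bond order 0.06), C6-C7 is 2.69 Å long (0.06). At 100% of that stretch the path is not yet at its end: the energy there lies 5.1 kcal/mol above the minimum at the product end of the path. The whole step carries a reaction energy in electronic energy between the minima at the two ends of the path at B3LYP-D3(BJ)/def2-SVP in the gas phase that comes to 19.0 kcal/mol.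

Do the two bonds change together or one after the other? Along the path C6-C7 lags behind O1-C6.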